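Look at the reactant with me, `[H]/N=[C:5](/N)[C:8](C)(C)[C-:9]=[NH2+:3]`, and start where the forecaster started. The forecaster thought first of a charge-separated species, with a formal negative charge on C9 next to a positively charged N3. Such a starting point should lie high in energy, the forecaster reasoned, and its collapse to a neutral product should release a good deal of it.

What has to happen on the way to `[H]/N=[C:5](/N)[C:9]([NH2:3])=[C:8](C)C`? You can read it off the drawings. The amidine carbon C5 sits on the quaternary carbon C8, which also carries the two methyl groups. In the product C5 sits on C9. The bond C5-C8 breaks and the bond C9-C5 forms. The bond C9-C8 rises to a double bond, and C9-N3 drops to a single bond. The formal charges are gone. It is a shift of one group between two neighbouring carbons, so the three atoms C5, C8 and C9 make a three-membered ring at the saddle point, while N3 stays outside that ring.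

How did the forecaster get from there to its numbers? The forecaster argued that the migrating carbon is unsaturated and bears two nitrogens, so that the lone pair on C9 could attack it and pass through a bridged arrangement. In the forecaster's view the two nitrogens would take up charge during the bridging and ease the climb. The methyl groups on C8 were expected to help as C5 leaves. The forecaster concluded that the barrier should be that of an assisted shift and not that of a plain alkyl shift. From the high-lying reactant and the neutral product the forecaster inferred that the transition state would come before the midpoint. The old bond should then be stretched only somewhat, and the new bond should still be long.

Now to the computed geometry, taking the new bond as your starting point. In the optimised saddle point you find C9-C5 at 1.84 Å at the transition state, and it ends as C9-C5 at 1.50 Å at the product end of the path. On that distance, the blind forecast of 2.05 Å for C9-C5 at the transition state was 0.21 Å too long. And the bond that is given up? It starts as C5-C8 at 1.56 Å at the reactant end of the path and the saddle point has C5-C8 at 1.90 Å at the transition state. The forecast of 1.80 Å for C5-C8 was 0.10 Å too short, which counts as a hit.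

Lengths are one way to ask how far a bond has come; bond orders are another. A word on terms: by bond order is meant the Wiberg bond order in the IAO basis, by charge the IAO charge, at B3LYP-D3(BJ)/def2-SVP. The calculation finds C9-C5 with a bond order of 0.51 at the transition state and C5-C8 with a bond order of 0.47. The two bonds that only change their order appear as C9-N3 with a bond order of 1.30 and C9-C8 with a bond order of 1.30. Expressed as progress, the two forming and breaking bonds have made 50% of their change in bond order on average. Where does that put the saddle point on the path? Here is the answer: the blind forecast that the transition state would be early does not hold: this is a central transition state.

That leaves the energies, and you need the convention before you hear any of them: barriers are counted from the minimum at the reactant end of the path; unless something else is named they are given in electronic energy, in the gas phase, at ωB97M-V/def2-TZVP//B3LYP-D3(BJ)/def2-SVP. For the step from end to end the computation yields a reaction energy of -32.5 kcal/mol in electronic energy between the minima at the two ends of the path at ωB97M-V/def2-TZVP//B3LYP-D3(BJ)/def2-SVP in the gas phase. How high is the climb to the three-membered ring? The path passes over a barrier in electronic energy above the minimum at the reactant end of the path at ωB97M-V/def2-TZVP//B3LYP-D3(BJ)/def2-SVP in the gas phase that comes to 33.4 kcal/mol. Set against this height, the blind forecast of 15.0 kcal/mol for the barrier in electronic energy above the minimum at the reactant end of the path at ωB97M-V/def2-TZVP//B3LYP-D3(BJ)/def2-SVP in the gas phase was 18.4 kcal/mol too low.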